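In `Cl[C:9][CH2:1]C1CCC1>>Cl/[CH:9]=[CH:1]\C1CCC1`, H1-C9 forms. In the same step, H1-C1 breaks. The step drawn here, read from left to right, is a 1,2-shift of hydrogen in a singlet carbene.

The reactant, `Cl[C:9][CH2:1]C1CCC1`, is a carbene centred on C9. As drawn, C9 has two neighbours, a chlorine atom and C1, and it bears no hydrogen. C1 is a saturated carbon with four substituents: C9, a cyclobutyl group, the named hydrogen H1 and one further hydrogen. The cyclobutyl group is a four-membered ring of carbon atoms, joined to C1 through one of its ring carbons. It stands on the carbon next to the carbene centre, and C9 itself carries the chlorine atom as its only substituent besides C1.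

The atom that moves is H1. It leaves C1 and arrives at C9, and these two carbons are directly bonded to each other in the reactant. The chlorine atom remains on C9, the cyclobutyl group and the further hydrogen remain on C1, and the bonds to them are absent from the bonds that change. The four-membered ring remains intact on both sides of the arrow. Neither structure has a formal charge, and reactant and product are isomers.

The single bond C1-C9 of the reactant rises to a double bond in the product, `Cl/[CH:9]=[CH:1]\C1CCC1`. Across this new double bond, C9 now bears the chlorine atom and the former H1, and C1 bears one hydrogen and the cyclobutyl group, with the chlorine atom and the cyclobutyl group drawn cis to each other.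

Electronic energies in the gas phase, barriers from the reactant at its lowest located minimum; both levels on geometries from B3LYP-D3(BJ)/def2-SVP. At B3LYP-D3(BJ)/def2-SVP this step's barrier is 8.6 kcal/mol, at B3LYP-D3(BJ)/def2-TZVP 8.9 kcal/mol: a move by +0.3 kcal/mol. The class's own record, 117 steps computed alike: a median move of +1.0 kcal/mol, eight of ten from +0.3 kcal/mol to +1.8 kcal/mol: this step lies at the lower edge of that span. A next step of this class computed alike: its barrier at B3LYP-D3(BJ)/def2-SVP plus the class's median, give or take 0.8 kcal/mol, is what to expect at B3LYP-D3(BJ)/def2-TZVP: it held in eight of ten or more of these steps. This step's own sum, 9.6 kcal/mol, misses its barrier at B3LYP-D3(BJ)/def2-TZVP by 0.7 kcal/mol: within the allowance; with nothing added the two barriers lie 0.3 kcal/mol apart; this step is itself among the 117 steps counted.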